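The allyl member: `CCC[C:2]#[N+:9][S-:8].C=CC[CH:5]=[CH2:1]>>C=CC[C@H:5]1[S:8][N:9]=[C:2](CCC)[CH2:1]1`. The methylthio member: `CCC[C:2]#[N+:9][S-:8].CS[CH:5]=[CH2:1]>>CCC[C:2]1=[N:9][S:8][C@H:5](SC)[CH2:1]1`.

The two reactions shown share their class: either one, taken from left to right as drawn, is a 1,3-dipolar cycloaddition of a nitrile sulfide to an alkene.

A single group is changed between the two structures: C5 carries an allyl group in the allyl member and a methylthio group in the methylthio member. On the left-hand side of each reaction stand two molecules. One is the same nitrile sulfide in both members, a chain C2, N9, S8 with a triple bond C2-N9, a formal positive charge on N9 and a formal negative charge on S8. The other is an alkene with the double bond C1-C5. In the allyl member this alkene is a five-carbon chain with a second terminal double bond, and in the methylthio member it is a vinyl sulfide. On the right-hand side of each stands one molecule, a five-membered ring of C1, C2, N9, S8 and C5. Two bonds are new there, C2-C1 and S8-C5. C1-C5 drops to a single bond, C2-N9 is a double bond, and the formal charges on N9 and S8 are gone. On both sides the changed group sits directly on C5, an atom whose bonds change: the allyl group through its methylene carbon, the methylthio group through its sulfur. In the ring, C5 is bonded to S8.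

The structures of reactants and products were optimised once, at B3LYP-D3(BJ)/def2-SVP, and their harmonic frequencies come from that level too; the reaction energies compared come from the single level B3LYP-D3(BJ)/def2-SVP, for the gas phase; for both members the reaction energy is taken between the separate, relaxed molecules of the two sides, right-hand side less left-hand side; lower means more negative or less positive, and a lower member is named only where the two differ by more than 1.0 kcal/mol; each free energy is that of ideal gases at 1 atm and 298.15 K; a product that is one molecule has less free motion than the two reactants had, and only the free energy counts that loss of entropy.

In electronic energy the allyl member shows a reaction energy of -47.1 kcal/mol, the methylthio member one of -45.5 kcal/mol, so that the allyl member lies 1.6 kcal/mol lower.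

In free energy, -28.9 kcal/mol is computed as the reaction energy of the allyl member, -27.2 kcal/mol as that of the methylthio member; the two differ by 1.7 kcal/mol, with the allyl member the lower.

Run the methylthio member's reaction forwards and the allyl member's backwards, on paper: the energy of that exchange is the methylthio member's reaction energy less the allyl member's.

Between electronic energy and free energy the shifts in reaction energy are +18.2 kcal/mol for the allyl member, +18.3 kcal/mol for the methylthio member: the difference goes from +1.6 kcal/mol to +1.7 kcal/mol, a change of 0.1 kcal/mol.

From 621 reactions of this class 1,131 pairs were formed and counted: a reaction energy shifts by 17.4 kcal/mol in the median, a difference by 0.7 kcal/mol (sizes only); eight in ten differences change by 1.4 kcal/mol at most; 879 pairs can be ranked in electronic energy, and in free energy the ranking is unchanged in 802, reversed in none and lost, as too close, in 77; this pair is part of that count.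

If the pair is a new one of this class, take the difference as it stands in electronic energy and use that value in free energy: eight pairs out of ten stay within 1.4 kcal/mol; the lower member stays the lower in 802 of 879 pairs that can be ranked; for a single reaction energy the median shift is 17.4 kcal/mol, two times the difference's 0.7 kcal/mol or more; the accuracy of the harmonic treatment is not what these counts test.

In this pair the difference changes by 0.1 kcal/mol, within the rule's 1.4 kcal/mol; and the allyl member keeps the lower reaction energy from electronic energy to free energy.

How often such an estimate holds was counted on some computed cases of the class; for further cases it may hold less often.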